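Question: which bonds change in this step, between which labelled atoms, and how high is its barrier?

The reaction as drawn is `COc1ccc([C:3](=[O:8])/[CH:9]=[CH:7]\[O:2][SiH3:5])cc1>>COc1ccc(/[C:3]([O:8][SiH3:5])=[CH:9]/[CH:7]=[O:2])cc1`: in the reactant, C3 carries a para-methoxyphenyl ring and the carbonyl oxygen O8, and O2 on C7 carries the silyl group.

The step drawn here, read from left to right, is a 1,5-shift of a silyl group between the two oxygens of a silyl enol ether of a 1,3-dicarbonyl compound.

The reactant is an aryl ketone whose carbonyl carbon C3 is joined to C9, and C9 and C7 each carry one hydrogen. Its double bond between C9 and C7 is drawn with C3 and O2 cis, and Si5 carries three hydrogens. In the step, the O8-Si5 bond forms and the O2-Si5 bond breaks. C3-C9 rises to a double bond and C7-O2 rises to a double bond, while O8-C3 drops to a single bond and C9-C7 drops to a single bond. The product is a silyl enol ether at C3 and an aldehyde at C7, drawn with O8 cis to C7 across C3-C9.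

The level is B3LYP-D3(BJ)/def2-SVP throughout, and the kind of energy is electronic; barriers are heights above the reactant at its lowest located minimum; the structures are the gas-phase ones throughout, and a solvent model is laid on them in single-point calculations.

This step's barrier is 3.0 kcal/mol in a conductor-like polarizable continuum model of acetonitrile and 2.8 kcal/mol in the SMD (solvation model based on density) continuum model of acetonitrile, a shift of -0.2 kcal/mol with the change of model.

Across the 171 steps counted in this class, the shift of the barrier has -0.2 kcal/mol as its median and -0.3 kcal/mol to -0.2 kcal/mol as the span of eight in ten; this step belongs to those counted and lies at the upper edge of that span.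

As for a further step of this class, the barrier in the conductor-like model of acetonitrile less 0.2 kcal/mol serves as the estimate of the one in the SMD model of acetonitrile; the margin that goes with the estimate is 0.1 kcal/mol (so far does the span reach from its median); the margin is on the shift alone, not on how true either model is.

Put to this step, the rule gives 3.0 kcal/mol less 0.2 kcal/mol, or 2.8 kcal/mol: to the tenth the barrier computed in the SMD model of acetonitrile; the barrier in the conductor-like model of acetonitrile, left as it is, lies 0.2 kcal/mol from the value computed in the SMD model of acetonitrile.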